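The chloro member is `Cl[C:4](=[CH2:7])[CH:6]=[O:2].CO[C:9](OC)=[CH2:8]>>CO[C:9]1(OC)[CH2:7][C:4](Cl)=[CH:6][O:2][CH2:8]1`, and the bromo member is `Br[C:4](=[CH2:7])[CH:6]=[O:2].CO[C:9](OC)=[CH2:8]>>CO[C:9]1(OC)[CH2:7][C:4](Br)=[CH:6][O:2][CH2:8]1`.

The two reactions shown share their class: either one, taken from left to right as drawn, is a hetero-Diels-Alder reaction of a heterodiene with an alkene.

The one change between the two members is the group on C4: chloro in the chloro member, bromo in the bromo member. On the left-hand side of each reaction stand two molecules. The first is an aldehyde: C6 carries the carbonyl oxygen O2 and is bonded to C4, and C4 carries the halogen and is double-bonded to the methylene carbon C7. The second is an alkene whose C9 carries two methoxy groups and is double-bonded to the methylene carbon C8. On the right-hand side of each reaction stands one molecule with a six-membered ring that contains one oxygen atom. Read around the ring, the atoms run O2, C6, C4, C7, C9, C8. In both reactions, C7-C9 forms and O2-C8 forms. C7-C4 drops to a single bond, C6-O2 drops to a single bond, and C9-C8 drops to a single bond. C4-C6 rises to a double bond. C4 is an end of neither new bond. On each side the halogen stands on C4, an atom whose bonds to C7 and C6 change order, and the neighbouring C7 is an end of C7-C9.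

Lower means further towards the negative; at 1.0 kcal/mol or less apart, two reaction energies are too close to call; in the solvent model no structure is relaxed again: reactants and products stand as optimised in the gas phase; one definition serves both members: right-hand side less left-hand side, taken between the separate, relaxed molecules of the two sides; only the medium changes; the reaction energies stay electronic and at B3LYP-D3(BJ)/def2-SVP. In the gas phase, -29.3 kcal/mol is computed as the reaction energy of the chloro member, -29.6 kcal/mol as that of the bromo member; neither is named as the lower, since 0.3 kcal/mol is too close to call. The reaction energies in a conductor-like polarizable continuum model of acetonitrile are -27.2 kcal/mol (the chloro member) and -25.8 kcal/mol (the bromo member); the two differ by 1.4 kcal/mol, with the chloro member the lower. The difference, the bromo member's reaction energy less the chloro member's, is itself a reaction energy: that of a formal exchange, the bromo member's reaction run forwards and the chloro member's run backwards. From the gas phase to the conductor-like model of acetonitrile, +2.1 kcal/mol is the shift of the chloro member's reaction energy and +3.8 kcal/mol that of the bromo member's; with its sign, the difference is -0.3 kcal/mol before and +1.4 kcal/mol after the change, 1.7 kcal/mol apart. The count for this class covers 112 pairs built from 141 reactions: the median sizes are 2.4 kcal/mol for the shift of a reaction energy and 0.6 kcal/mol for the change of a difference; in eight pairs out of ten the change stays at 1.3 kcal/mol or less; of 76 pairs with a lower member in the gas phase, that member is still the lower in the conductor-like model of acetonitrile in 73, the other one in none, and the call is too close in 3; the pairs counted for the class include this pair. In the case of one more pair from this class, take the difference in the conductor-like model of acetonitrile to be its value in the gas phase: within 1.3 kcal/mol of that value eight times out of ten; the lower member stays the lower in 73 of 76 pairs that can be ranked; for a single reaction energy the median shift is 2.4 kcal/mol: at least twice a difference's 0.6 kcal/mol; the accuracy of the continuum model is not what these counts test. This pair: a change of 1.7 kcal/mol in the difference, outside the 1.3 kcal/mol that covers eight pairs in ten; the call is too close in the gas phase; in the conductor-like model of acetonitrile the lower reaction energy belongs to the chloro member.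

How often such an estimate holds was counted on some computed cases of the class; for further cases it may hold less often.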